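What could a forecaster see here, and what could it not? It had the drawn reaction, `C(c1c(cc(cc1)F)F)n1c2ccccc2c(-c2ocn[c:6]2[Cl:2])c1.c1cc(F)cc[c:5]1[O-:3]>>c1cc(cc[c:5]1[O:3][c:6]1c(ocn1)-c1c2ccccc2n(Cc2ccc(cc2F)F)c1)F.[Cl-:2]`, and the bonds that change. It could not see a single energy or a single length.

The drawing shows an attack of an anion at a halogen-bearing aromatic carbon.

What do the structures themselves show? The substrate carries a five-membered ring with one oxygen and one nitrogen. On that ring C6 bears Cl2. In the 4-fluorophenoxide, O3 carries the negative charge and is bonded to C5. C6-O3 forms, C6-Cl2 breaks, and Cl2 leaves as chloride.

What can be reasoned from that alone? The forecaster judged C6 not to be the most electrophilic carbon of the ring. It reasoned that addition at C6 would push charge mainly onto the neighbouring ring carbon. It judged that the indolyl group and the ring oxygen would do little to stabilise that charge. It thought the fluorine on the phenoxide would change the nucleophile only slightly. The forecaster argued that the delocalised phenoxide would have to give up charge to a poorly activated ring. It concluded that these points would outweigh the favourable loss of chloride in setting the barrier. The forecaster reasoned that a ring so poor at holding charge would force the oxygen to approach closely before chloride departed appreciably. It expected the carbon-oxygen bond to remain above a finished ether bond, and it expected the carbon-chlorine bond to be stretched beyond its normal length.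

How high is the barrier, then? Any answer needs its terms stated. Gas-phase electronic energy is meant, measured from the partners' complex. The neural network potential OrbMol v2 yielded the geometries and energies.

The calculation gives the step a 23.1 kcal/mol barrier. The blind forecast of 27.0 kcal/mol for the barrier proved 3.9 kcal/mol too high. One arrangement and conformer of the partners was followed, and a lower one is not ruled out.

For the step as a whole, the balance is a -14.7 kcal/mol reaction energy, between the path's two minima, with the products together as one complex.

What has to be known next is the shape of the saddle point. Bond orders (Wiberg) and charges were taken from GFN2-xTB.

Take the bond that forms. The optimised structure has C6-O3 at 1.76 Å at the transition state. The guess of 1.82 Å for C6-O3 ended up 0.06 Å too long.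

What do the bond orders say at this same picture? The new bond shows a C6-O3 bond order of 0.51, and the oxygen's bond to its own ring shows a C5-O3 bond order of 1.21. For comparison, the product has C6-O3 at 1.36 Å at the end of the path.

And the bond that breaks? The saddle point has a C6-Cl2 bond order of 0.85 at the saddle point. The reactant shows a C6-Cl2 length of 1.71 Å at the reactant end, and against it stands C6-Cl2 measuring 1.82 Å in the transition structure. The forecast of 2.12 Å for C6-Cl2 proved 0.30 Å too long. The potential approximates ωB97M-V with def2-TZVPD. The energy of the saddle point was lowered by three tenths of a kcal/mol, a shift fitted to DFT on related steps.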